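`COC(OC)/[CH:3]=[CH:2]/[CH2:1][B:8](C)C`

The boron atom B8 carries two methyl groups and stands on the methylene carbon C1, which is joined to the alkene carbon C2; the other alkene carbon, C3, bears the dimethoxymethyl group, as drawn in `COC(OC)/[CH:3]=[CH:2]/[CH2:1][B:8](C)C>>COC(OC)[C@@H:3]([CH:2]=[CH2:1])[B:8](C)C`. The step drawn here, read from left to right, is a 1,3-borotropic shift of an allylboron compound. As drawn, B8-C3 forms and B8-C1 breaks in the same step, while C1-C2 rises to a double bond and C2-C3 drops to a single bond. The drawn product has boron on C3, which keeps the dimethoxymethyl group, and C1 is now the methylene end of a terminal alkene.

From these structures the forecaster pictured boron bridging both ends of the allyl unit through its empty orbital. The forecaster reasoned that the bond lost and the bond gained would be carbon-boron bonds of similar strength. It reasoned that moving boron from a primary to a secondary carbon would make the forward step slightly uphill. The dimethoxymethyl group on C3 should make that end slightly less nucleophilic, and the forecaster inferred a barrier somewhat above that of an unsubstituted allyl shift. A single bridging atom should break one bond and make the other simultaneously, and the forecaster concluded that neither would lead. The forecaster judged the transition state central because a symmetric bridged arrangement would lie near the midpoint. The forecaster also expected no intermediate and a path in a single stage.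

Barriers are counted from the minimum at the reactant end of the path; unless something else is named they are given in electronic energy, in the gas phase, at B3LYP-D3(BJ)/def2-SVP. Charges are IAO charges and bond orders are Wiberg bond orders in the IAO basis. At boron, the two contacts to watch are B8-C3 and B8-C1: 1% into the stretch of the path in which the bonds change, the electronic energy at B3LYP-D3(BJ)/def2-SVP in the gas phase stands at 3.3 kcal/mol above the minimum at the reactant end of the path; B8-C3 is 2.74 Å long (bond order 0.11), B8-C1 is 1.59 Å long (0.94). Back at B8, 50% into that stretch the energy stands at 11.3 kcal/mol; B8-C3 is 2.10 Å long (bond order 0.35), B8-C1 is 1.67 Å long (0.79). At 50% of that stretch the path is not yet at its end: the energy there lies 9.5 kcal/mol above the minimum at the product end of the path. The step has a reaction energy of 1.8 kcal/mol in electronic energy between the minima at the two ends of the path at B3LYP-D3(BJ)/def2-SVP in the gas phase.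

Where does the transition state lie? The transition state comes at 65% of the stretch of the path in which the bonds change. The blind forecast that the transition state would be central holds: judged by how far the bond changes have come at the transition state, 54% on average (under 40% early, over 60% late), the transition state is central; the per cent of the stretch says where it lies on the way, which is another measure.

How high is the climb? The calculation gives an 11.2 kcal/mol barrier in electronic energy above the minimum at the reactant end of the path at ωB97M-V/def2-TZVP//B3LYP-D3(BJ)/def2-SVP in the gas phase. The optimised path itself carries a 13.5 kcal/mol barrier in electronic energy above the minimum at the reactant end of the path at B3LYP-D3(BJ)/def2-SVP in the gas phase. The blind forecast of 14.0 kcal/mol for the barrier in electronic energy above the minimum at the reactant end of the path at B3LYP-D3(BJ)/def2-SVP in the gas phase lies 0.5 kcal/mol over the calculated value and counts as a hit.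

How do the bonds B8-C3 and B8-C1 compare on the way? B8-C3 is half changed at 58% of the stretch of the path in which the bonds change, and B8-C1 is half changed at 68% of that stretch. At the transition state, B8-C3 is further along than B8-C1. As to the sequence, the blind forecast that the two bonds would change together along the path has the numbers leaning against it: they put B8-C3 ahead, though not by enough on every measure for a firm call. For the shape of the path, the forecast that the path would run in one stage holds: along the path the bonds change in one stage.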